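`C[N+:5](=[CH2:6])[CH-:9][C:4]1=[C:3]([CH3:7])CCCC1`

There is one change between our two structures: the group on N5 is a methyl group in one member and a difluoromethyl group in the other. Here is the methyl member, `C[N+:5](=[CH2:6])[CH-:9][C:4]1=[C:3]([CH3:7])CCCC1>>C[N:5]([CH3:6])/[CH:9]=[C:4]1/CCCC[C:3]1=[CH2:7]`, and here is the difluoromethyl member, `FC(F)[N+:5](=[CH2:6])[CH-:9][C:4]1=[C:3]([CH3:7])CCCC1>>FC(F)[N:5]([CH3:6])/[CH:9]=[C:4]1/CCCC[C:3]1=[CH2:7]`. Read the labels with me. H7 starts on C7, the carbon attached to the ring at C3, and ends on C6, the methylene end on N5. So H7-C7 breaks and H7-C6 forms, in the same step. Along the chain between those two carbons, C7-C3 rises to a double bond, C3-C4 drops to a single bond, C4-C9 rises to a double bond and N5-C6 drops to a single bond.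

Where does the varied group sit relative to all this? It is attached to N5, right next to C6, the atom that takes up H7. What, then, is open? How far does this change move the barrier, and in which direction? How long are the two bonds to H7 at each transition state?

Start with the energies: here the level is ωB97M-V/def2-TZVP//B3LYP-D3(BJ)/def2-SVP in the gas phase, energies are told in electronic energy and a barrier is measured from the reactant at its lowest located minimum, save where something else is named. What happens to the barrier when you swap the group on N5? In the calculation, going from the difluoromethyl member to the methyl member raises the barrier in electronic energy above the reactant at its lowest located minimum at ωB97M-V/def2-TZVP//B3LYP-D3(BJ)/def2-SVP in the gas phase by 5.5 kcal/mol, from 5.9 kcal/mol to 11.4 kcal/mol.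

Now take the transition states, one bond at a time. To read them, note that charges are IAO charges and bond orders are Wiberg bond orders in the IAO basis, at B3LYP-D3(BJ)/def2-SVP. Begin with H7-C6, the forming bond, on the atom beside N5. How long is it in each member? In the optimised structures, H7-C6 at the transition state of the methyl member, 1.53 Å, is shorter than that bond at the transition state of the difluoromethyl member, 1.62 Å. Then comes H7-C7, the breaking bond at the other end of the chain. What is its length? H7-C7 at the transition state of the difluoromethyl member, 1.22 Å, is shorter than that bond at the transition state of the methyl member, 1.27 Å.

Which bond has come further within each member? At the transition state of the methyl member, H7-C7 and H7-C6 are about equally far along, and H7-C7 and H7-C6 are about equally far along at the transition state of the difluoromethyl member. And where on the path does the saddle point stand? The transition state is early in both members. What about the charges on the atoms that hand H7 across? The two members are about the same in the charge on H7, the charge on C7 and the charge on C6, all at the transition state.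

Where does the step end? For the two products, the reaction energy in electronic energy between the reactant and the product, each at its lowest located minimum at ωB97M-V/def2-TZVP//B3LYP-D3(BJ)/def2-SVP in the gas phase for the difluoromethyl member, -35.3 kcal/mol, is lower than that for the methyl member, -24.0 kcal/mol.

Does the H7-C6 distance go along with the barrier here?

In this pair the lower barrier in electronic energy above the reactant at its lowest located minimum at ωB97M-V/def2-TZVP//B3LYP-D3(BJ)/def2-SVP in the gas phase goes with the longer H7-C6 distance at the transition state.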